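Two bonds have to be made in `COC(=O)[C:7](C(C)=O)=[N+:5]=[N-:3].C[C:9]#[C:1]Br>>COC(=O)[C@:7]1(C(C)=O)[N:5]=[N:3][C:9](C)=[C:1]1Br`: C7-C1 and N3-C9. No bond breaks as drawn. C7-N5 drops to a single bond, and C1-C9 drops from a triple to a double bond. N5-N3 is drawn as a double bond on both sides of the arrow.

The left-hand molecule is a diazo compound: C7 carries a methyl ester group and an acetyl group and is joined to N5, which bears the formal positive charge, and N5 is joined to the terminal N3, which bears the formal negative charge. The right-hand molecule is a bromoalkyne: C9 carries a methyl group, C1 carries the bromine, and the two are joined by the triple bond. Reading the labels across the arrow fixes the orientation: C7 meets the bromine-bearing C1, and the terminal N3 meets the methyl-bearing C9.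

The product is drawn with a five-membered ring that runs from C7 through N5, N3, C9 and C1 and back to C7. It is a neutral structure with no formal charge on any atom. The bromine and the methyl group stand on the carbon-carbon double bond of the ring, and C7 now carries four different substituents, the ester group, the acetyl group, N5 and C1, and is drawn as a stereocentre. At the saddle point the reacting atoms form a ring of five atoms, and both new bonds belong to the same step.

Each number in a solvent rests on single points at the gas-phase geometries, in electronic energy at B3LYP-D3(BJ)/def2-SVP, and is set against the gas phase; the barrier is counted from the complex of the two partners; up to 0.5 kcal/mol counts as about the same. For this step the calculation finds a barrier of 23.7 kcal/mol in the gas phase. In the conductor-like model acetonitrile raises the barrier by 1.0 kcal/mol and toluene raises it by 0.5 kcal/mol: the second counts as about the same as in the gas phase. In SMD acetonitrile raises the barrier by 0.4 kcal/mol and toluene leaves it unchanged to the tenth of a kcal/mol: both count as about the same as in the gas phase. For acetonitrile SMD leaves the barrier 0.6 kcal/mol below the conductor-like model's, the larger of the two gaps between the models. By charge is meant the IAO charge. The labelled atoms are C7, the carbon bearing the ester and acetyl groups, N5 and N3, the two nitrogens of the diazo unit, and C9 and C1, the alkyne carbons bearing the methyl group and the bromine; at them C7-C1 and N3-C9 form, C7-N5 drops to a single bond and C1-C9 drops to a double bond. The labelled atoms bear 0.22 e less charge, whatever its sign, at the transition state than at the reactant end of the path. Take 100 steps computed alike whose labelled atoms bear over 0.10 e less charge, signs aside, at the transition state: acetonitrile in the conductor-like model lowers the barrier in 31 of them, leaves it about the same in 36 and raises it in 33; this step is among the 33 with the higher barrier; in SMD acetonitrile leaves this step's barrier about the same.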